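On first sight of the structures the forecaster reasoned that the labels alone should tell which atom was rich in electrons and which was poor. The step in question is `C[C:5](C)=[C:1]=O.CCC(C)=[C:2]=[O:7]>>CC/C(C)=[C:2]1/[C:5](C)(C)[C:1](=O)[O:7]1`. The step drawn here, read from left to right, is a [2+2] cycloaddition of two ketenes to a 4-alkylidene beta-lactone (the diketene type). Partner A is `C[C:5](C)=[C:1]=O`, which bears C1 and C5, and partner B is `CCC(C)=[C:2]=[O:7]`, which bears C2 and O7.

What can be read off without any calculation? Two bonds form, C5-C2 and C1-O7. C5-C1 drops to a single bond, and C2-O7 drops to a single bond as well. The product holds a ring of four atoms. What does the passage cost, and what does the saddle point look like?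

The forecaster judged C5 to be the electron-rich end of partner A and C2 to be the electron-poor central carbon of partner B. It concluded that C5-C2 should be the leading bond. It reasoned, mistakenly, that C1 would turn electrophilic only as charge was pushed onto the oxygen of partner A; as a ketene's central carbon, C1 is electrophilic from the start, and attack by C5 pushes negative charge onto the oxygen of partner B. The forecaster thought that O7 would stay a poor nucleophile until the first bond had put negative charge on it. C1-O7 should therefore be just beginning at the saddle point, while C5-C2 should be partly formed. The forecaster inferred a central transition state, since neither bond should be close to its final length. The forecaster expected the cost to lie in bringing the two molecules together and twisting them out of their linear shape. It argued that the alkyl groups around the reacting carbons would make the approach dearer and C5 harder to pyramidalize. It reasoned that the entropy lost on joining two molecules would come on top, and it concluded that the free-energy barrier should carry all of these costs.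

How high is the climb? What follows is free energy (harmonic, 1 M) at PBE0-D3(BJ)/def2-TZVP on geometries from B3LYP-D3(BJ)/def2-SVP in the gas phase wherever nothing else is named, with each barrier counted from the separated molecules. Does the height depend on the method? The barrier in free energy (harmonic, 1 M) above the separated molecules in the gas phase, always with the saddle point and the minima on both sides as optimised at B3LYP-D3(BJ)/def2-SVP, comes to 33.1 kcal/mol at B3LYP-D3(BJ)/def2-SVP, 36.0 kcal/mol at B3LYP-D3(BJ)/def2-TZVP, 36.0 kcal/mol at M06-2X/def2-TZVP, 35.2 kcal/mol at ωB97X-D/6-311+G(d,p) and 32.2 kcal/mol at PBE0-D3(BJ)/def2-TZVP. The blind forecast of 29.0 kcal/mol for the barrier in free energy (harmonic, 1 M) above the separated molecules at PBE0-D3(BJ)/def2-TZVP//B3LYP-D3(BJ)/def2-SVP in the gas phase was 3.2 kcal/mol too low.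

And what lies at the end of the path? The step comes with a -22.9 kcal/mol reaction energy in free energy (harmonic, 1 M) between the separate, relaxed molecules of the two sides at PBE0-D3(BJ)/def2-TZVP//B3LYP-D3(BJ)/def2-SVP in the gas phase.

Which partner pays to change shape on the way up? The electronic distortion energy of partner B at B3LYP-D3(BJ)/def2-SVP in the gas phase, 32.0 kcal/mol, is larger than that of partner A, 13.6 kcal/mol. Against that stands an electronic interaction energy of -24.5 kcal/mol between the two distorted partners at the transition state at B3LYP-D3(BJ)/def2-SVP in the gas phase.

Before its geometry is trusted, a saddle point needs checking. This stationary point has a single imaginary frequency of 296i cm-1.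

What does C5-C2 measure there? The optimised structure has C5-C2 measuring 1.77 Å at the transition state. The forecast of 2.05 Å for C5-C2 was 0.28 Å too long.

And the other new bond, C1-O7? The same structure has C1-O7 measuring 2.47 Å. The forecast of 2.45 Å for C1-O7 was 0.02 Å too short, which counts as a hit.

A length means little without its end point. The path finishes with C5-C2 measuring 1.52 Å at the product end of the path and C1-O7 measuring 1.38 Å.

How much bonding do those lengths stand for? The bond orders are of Wiberg's kind, in the IAO basis and the charges are IAO charges, at B3LYP-D3(BJ)/def2-SVP. The saddle point carries a bond order of 0.60 for C5-C2 at the transition state and a bond order of 0.11 for C1-O7. The other two changing bonds show a bond order of 1.22 for C5-C1 and a bond order of 1.48 for C2-O7. C5-C2 stands at 62% of its change in bond order, and C1-O7 stands at 11% of its change in bond order. On average the two forming bonds stand at 36% of their change in bond order. The two forming bonds show a synchronicity of 0.30 at the transition state.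

Where on the path does the saddle point sit, then? The blind forecast that the transition state would be central does not hold: this is an early transition state.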